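Which bonds have to be made and broken in `C[C:8](C)=[C:5]=O.C[C:6]#[C:7]c1ccoc1>>C[C:8]1(C)[C:5](=O)[C:7](c2ccoc2)=[C:6]1C`? The step drawn here, read from left to right, is a [2+2] cycloaddition of a ketene with an alkyne to a cyclobutenone. Two bonds have to be made, C8-C6 and C5-C7. And what has to break? As drawn, no bond is lost outright; two multiple bonds each lose one bond order instead. C8-C5 drops to a single bond, and C7-C6 drops to a double bond.

Now look at the molecules that carry these atoms. What is on the left? It is the ketene `C[C:8](C)=[C:5]=O`, a chain of C8, C5 and the oxygen, joined by two double bonds. C8 carries two methyl groups. C5 carries no group at all, only its double bonds to C8 and to the oxygen.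

And the partner? It is the alkyne `C[C:6]#[C:7]c1ccoc1`, with C6 and C7 as the two ends of its triple bond. C6 carries a methyl group. C7 carries a furan ring, attached through a ring carbon that has no bond to the ring oxygen. The two alkyne ends differ, so you have to read off which pairing is drawn: C8 is joined to C6, the methyl end, and C5 is joined to C7, the furan end.

What is new in `C[C:6]1=[C:7](c2ccoc2)[C:5](=O)[C:8]1(C)C`? A four-membered ring of C8, C5, C7 and C6. C5 is now a ring ketone carbon, C8 a ring carbon holding both its methyl groups, and the ring's double bond lies between C7 and C6.

Electronic energies in the gas phase, barriers from the separated molecules; both levels on geometries from B3LYP-D3(BJ)/def2-SVP. At B3LYP-D3(BJ)/def2-SVP this step's barrier is 18.7 kcal/mol, at B3LYP-D3(BJ)/def2-TZVP 21.6 kcal/mol: a move by +2.9 kcal/mol. Over 33 steps of the class, computed alike, that change has a median of +2.9 kcal/mol; its middle eight tenths run from +2.2 kcal/mol to +3.8 kcal/mol: this step lies inside that span. What to allow for on a next step of this class computed alike: 0.9 kcal/mol around the barrier at B3LYP-D3(BJ)/def2-SVP with the class's median added, as in eight of ten or more of these steps. On this step itself 18.7 kcal/mol with the median added gives 21.6 kcal/mol, 0.0 kcal/mol from the 21.6 kcal/mol at B3LYP-D3(BJ)/def2-TZVP: within that allowance; with nothing added the two barriers lie 2.9 kcal/mol apart; this step is itself among the 33 steps counted.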